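`COCC(=O)[N:7]=[S@:8](C)[CH2:1][C:3](Cl)=[CH2:5]`

In the reactant, sulfur S8 carries three groups: a methyl group, the methylene carbon C1, and nitrogen N7, to which it is joined by a double bond as drawn. N7 also bears the methoxyacetyl group. Next to C1 stands C3, which holds the chlorine atom and is joined by a double bond to the end methylene carbon C5. The step as drawn is `COCC(=O)[N:7]=[S@:8](C)[CH2:1][C:3](Cl)=[CH2:5]>>COCC(=O)[N:7]([CH2:5][C:3](Cl)=[CH2:1])[S:8]C`. As drawn, from left to right, this step is a [2,3] rearrangement of an allyl sulfilimine to an N-allyl sulfenamide.

Comparing the two sides, C5-N7 forms and C1-S8 breaks in the same step. C5-C3 and N7-S8 each drop to a single bond, and C3-C1 rises to a double bond. The chlorine atom stays on C3, the methoxyacetyl group stays on N7, and the methyl group stays on S8. How high is the barrier to this reorganisation, and how far does its value differ from level to level? What reaction energy belongs to the step at each level?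

The saddle point and the minima on both sides were optimised at B3LYP-D3(BJ)/def2-SVP in gas phase, and every other level named below is a single point on those geometries. For the energies, the level is B3LYP-D3(BJ)/def2-SVP in the gas phase, the energies are given in electronic energy and a barrier is counted from the reactant at its lowest located minimum, unless something else is named.

The geometry's own level yields a barrier that comes to 13.1 kcal/mol above the reactant at its lowest located minimum, in electronic energy at B3LYP-D3(BJ)/def2-SVP in the gas phase. One single point returns a barrier that comes to 15.0 kcal/mol above the reactant at its lowest located minimum, in electronic energy at B3LYP/6-31G(d)//B3LYP-D3(BJ)/def2-SVP in the gas phase. A second single point returns a barrier that comes to 13.8 kcal/mol above the reactant at its lowest located minimum, in electronic energy at B3LYP-D3(BJ)/6-31G(d)//B3LYP-D3(BJ)/def2-SVP in the gas phase. A third arrives at a barrier that comes to 18.2 kcal/mol above the reactant at its lowest located minimum, in electronic energy at ωB97X-D/6-311+G(d,p)//B3LYP-D3(BJ)/def2-SVP in the gas phase. The fourth arrives at a barrier that comes to 20.4 kcal/mol above the reactant at its lowest located minimum, in electronic energy at ωB97M-V/def2-TZVP//B3LYP-D3(BJ)/def2-SVP in the gas phase.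

Now the energy between the two ends of the step. The geometry's own level yields a reaction energy that comes to -30.3 kcal/mol between the reactant and the product, each at its lowest located minimum, in electronic energy at B3LYP-D3(BJ)/def2-SVP in the gas phase. The first single point returns a reaction energy that comes to -28.7 kcal/mol between the reactant and the product, each at its lowest located minimum, in electronic energy at B3LYP/6-31G(d)//B3LYP-D3(BJ)/def2-SVP in the gas phase. The second returns a reaction energy that comes to -27.6 kcal/mol between the reactant and the product, each at its lowest located minimum, in electronic energy at B3LYP-D3(BJ)/6-31G(d)//B3LYP-D3(BJ)/def2-SVP in the gas phase. The third arrives at a reaction energy that comes to -28.1 kcal/mol between the reactant and the product, each at its lowest located minimum, in electronic energy at ωB97X-D/6-311+G(d,p)//B3LYP-D3(BJ)/def2-SVP in the gas phase. The fourth arrives at a reaction energy that comes to -22.6 kcal/mol between the reactant and the product, each at its lowest located minimum, in electronic energy at ωB97M-V/def2-TZVP//B3LYP-D3(BJ)/def2-SVP in the gas phase.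

How far does each single-point barrier stand from the value at the geometry's own level? Taking the levels in the same order, with B3LYP-D3(BJ)/def2-SVP as the reference, B3LYP/6-31G(d)//B3LYP-D3(BJ)/def2-SVP gives a barrier, counted from the reactant at its lowest located minimum, that is 1.9 kcal/mol higher, in electronic energy in the gas phase. For the second single point, with B3LYP-D3(BJ)/def2-SVP as the reference, B3LYP-D3(BJ)/6-31G(d)//B3LYP-D3(BJ)/def2-SVP moves the barrier, counted from the reactant at its lowest located minimum, by no more than 0.7 kcal/mol, in electronic energy in the gas phase: the two values count as about the same. For the third, with B3LYP-D3(BJ)/def2-SVP as the reference, ωB97X-D/6-311+G(d,p)//B3LYP-D3(BJ)/def2-SVP gives a barrier, counted from the reactant at its lowest located minimum, that is 5.1 kcal/mol higher, in electronic energy in the gas phase. For the fourth, with B3LYP-D3(BJ)/def2-SVP as the reference, ωB97M-V/def2-TZVP//B3LYP-D3(BJ)/def2-SVP gives a barrier, counted from the reactant at its lowest located minimum, that is 7.3 kcal/mol higher, in electronic energy in the gas phase.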